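`Cc1ccc(/[CH:2]=[CH:7]/[CH2:1][Si:3](F)(F)F)cc1`

Si3-C2 has to form and Si3-C1 has to break in `Cc1ccc(/[CH:2]=[CH:7]/[CH2:1][Si:3](F)(F)F)cc1>>Cc1ccc([C@H:2]([CH:7]=[CH2:1])[Si:3](F)(F)F)cc1`. The step drawn here, read from left to right, is a 1,3-silyl shift of an allylsilane. Now the drawing, atom by atom. Si3 carries three fluorines and is bonded to the methylene carbon C1. C2 carries a hydrogen and the tolyl ring, and C7 stands between C1 and C2. In the same step C1-C7 rises to a double bond and C7-C2 drops to a single bond. Si3 therefore has to change ends on this three-carbon chain. That leaves plain questions for a chemist looking at the two structures. Does the change run in one stretch, or does the path pause on the way? How far is silicon from each end carbon at the saddle point? Which of the two silicon-carbon bonds has moved further by then? What happens to the charge on the two end carbons?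

The bond orders are of Wiberg's kind, in the IAO basis and the charges are IAO charges, at B3LYP-D3(BJ)/def2-SVP. Along the path the bonds change in one stage. The two ends of the path have Si3-C1 measuring 1.85 Å at the reactant end of the path and Si3-C2 measuring 1.86 Å at the product end of the path. The optimised saddle point has lengths of 2.18 Å for Si3-C2 and 2.21 Å for Si3-C1 at the transition state. Its bond orders put numbers on the same picture, with an Si3-C2 bond order of 0.34 and an Si3-C1 bond order of 0.31. Measured against the full change, Si3-C2 stands at 40% of its change in bond order, and Si3-C1 stands at 65% of its change in bond order. At the transition state, Si3-C1 is further along than Si3-C2. Where does that place the saddle point between reactant and product? On average the two forming and breaking bonds stand at 52% of their change in bond order at the transition state. This is a central transition state. The step has a synchronicity of 0.76 at the transition state.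

On to the end carbons. For C1 the calculation has C1 with a charge of -0.58 e at the reactant end of the path and C1 with a charge of -0.45 e at the transition state. The carbon receiving silicon shows C2 with a charge of -0.13 e at the reactant end of the path and C2 with a charge of -0.30 e at the transition state.

A synthetic chemist next asks what all this costs. Read every energy as enthalpy at ωB97M-V/def2-TZVP on geometries from B3LYP-D3(BJ)/def2-SVP in the gas phase unless the sentence names something else, and every barrier as measured from the minimum at the reactant end of the path. The step needs a 46.1 kcal/mol barrier above the minimum at the reactant end of the path, in enthalpy at ωB97M-V/def2-TZVP//B3LYP-D3(BJ)/def2-SVP in the gas phase. And where does it end? The calculation closes the path with a reaction energy between the minima at the two ends of the path, in enthalpy at ωB97M-V/def2-TZVP//B3LYP-D3(BJ)/def2-SVP in the gas phase that comes to 5.1 kcal/mol.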